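Let us put the step on the board and read it from the left: `COC(=O)[C:9](S(C)(=O)=O)=[N+:6]=[N-:1].FC[C:2]#[CH:3]>>COC(=O)[C@@:9]1(S(C)(=O)=O)[N:6]=[N:1][C:2](CF)=[CH:3]1`. The forecaster reasoned that the ester and methylsulfonyl groups on C9 should pull down the lowest empty orbital of the diazo compound. It expected the largest lobe of that orbital to lie on C9, which is probably mistaken, as in such a diazo compound that orbital lies mainly on the nitrogens.

The step drawn here, read from left to right, is a 1,3-dipolar cycloaddition of a diazo compound to an alkyne. Partner A is `COC(=O)[C:9](=[N+:6]=[N-:1])S(C)(=O)=O`, which bears N1, N6 and C9, and partner B is `[CH:3]#[C:2]CF`, which bears C2 and C3.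

We stay with the drawing for a moment. N6 stands between C9 and N1. C2 bears the fluoromethyl group, and C3 bears only its hydrogen. Two bonds form, C9-C3 and N1-C2, and C9, N6, N1, C2 and C3 make up the new ring of five atoms. C9-N6 drops to a single bond, and C3-C2 drops from a triple to a double bond.

Now back to the forecaster's line of thought. The alkyne was expected to act as a nearly neutral pi donor, with the larger lobe of its filled orbital on C3. The forecaster concluded that the main interaction should run between C9 and C3. It reasoned that the bond from N1 to C2 would trail, hampered by the neighbouring fluoromethyl group. It expected the C9-C3 distance at the saddle point to be clearly shorter than the N1-C2 distance.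

For the barrier, the forecaster judged the orbital gap to be moderate and the alkyne to be a poor dipolarophile. It thought that the entropic cost of joining two molecules into one rigid ring should add to the climb. The forecaster reasoned that trading two pi bonds for two sigma bonds and a ring should make the step strongly exergonic. It concluded that the saddle point should come early on the path.

Now we turn to the calculation, and we go to the finished ring for scale. The optimised structure has C9-C3 measuring 1.48 Å at the product end of the path and N1-C2 measuring 1.43 Å. Back at the saddle point, the computed geometry has C9-C3 measuring 2.17 Å at the transition state. The forecast of 2.22 Å for C9-C3 proved 0.05 Å too long, which counts as a hit. Across the ring we find N1-C2 measuring 2.29 Å. The forecast of 2.60 Å for N1-C2 proved 0.31 Å too long.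

How far has the bonding come at that point? Bond orders are Wiberg bond orders in the IAO basis and charges are IAO charges, at B3LYP-D3(BJ)/def2-SVP. The saddle point carries a C9-C3 bond order of 0.33 at the transition state and an N1-C2 bond order of 0.27. Alongside these, the same structure carries a C9-N6 bond order of 1.24, a C3-C2 bond order of 2.51 and an N6-N1 bond order of 2.31. C9-C3 has made 32% of its change in bond order, and N1-C2 has made 24% of its change in bond order. The two forming bonds have made 28% of their change in bond order on average, and the calculation adds a synchronicity of 0.86 at the transition state. The blind forecast that the transition state would be early holds: the saddle point is early. On the charges, we start from C9 with a charge of -0.37 e at the reactant end of the path and arrive at C9 with a charge of -0.25 e at the transition state.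

Let us move on to the energetics. Energies are given in free energy (harmonic, 1 M) at ωB97M-V/def2-TZVP//B3LYP-D3(BJ)/def2-SVP in the gas phase and a barrier is counted from the separated molecules, unless something else is named. What does it cost to bend the two molecules into shape? The electronic distortion energy of partner A at B3LYP-D3(BJ)/def2-SVP in the gas phase, 21.3 kcal/mol, is larger than that of partner B, 8.7 kcal/mol. The 21.3 kcal/mol of electronic energy to distort partner A, the 8.7 kcal/mol of electronic energy to distort partner B and the electronic interaction energy of -16.8 kcal/mol between them add up to the barrier of 13.2 kcal/mol in electronic energy above the separated molecules at B3LYP-D3(BJ)/def2-SVP in the gas phase.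

What does a surrounding medium do to that climb? At B3LYP-D3(BJ)/def2-SVP, in electronic energy, a conductor-like polarizable continuum model of toluene in place of the gas phase raises the barrier, counted from the separated molecules, by 1.4 kcal/mol. At B3LYP-D3(BJ)/def2-SVP, in electronic energy, a conductor-like polarizable continuum model of acetonitrile in place of the gas phase raises the barrier, counted from the separated molecules, by 2.6 kcal/mol.

For the whole step, the calculation has a reaction energy that comes to -34.4 kcal/mol between the separate, relaxed molecules of the two sides, in free energy (harmonic, 1 M) at ωB97M-V/def2-TZVP//B3LYP-D3(BJ)/def2-SVP in the gas phase.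

We finish with the climb in free energy, one functional after another. Keeping the structures of the saddle point and of the minima on both sides as B3LYP-D3(BJ)/def2-SVP gave them, the barrier in free energy (harmonic, 1 M) above the separated molecules in the gas phase is 24.3 kcal/mol at B3LYP-D3(BJ)/def2-SVP, 27.4 kcal/mol at PBE0-D3(BJ)/def2-TZVP, 29.7 kcal/mol at ωB97X-D/6-311+G(d,p), 32.6 kcal/mol at ωB97X-D/def2-TZVP and 30.2 kcal/mol at ωB97M-V/def2-TZVP. The blind forecast of 28.0 kcal/mol for the barrier in free energy (harmonic, 1 M) above the separated molecules at ωB97M-V/def2-TZVP//B3LYP-D3(BJ)/def2-SVP in the gas phase proved 2.2 kcal/mol too low.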